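On seeing `C1C[C:3](=[CH2:8])[C:7]1=[CH2:2].c1cncc(C[CH:9]=[O:1])c1>>c1cncc(C[C@H:9]2[CH2:2][C:7]3=[C:3](CC3)[CH2:8][O:1]2)c1` the forecaster thought the two molecules poorly matched. The molecule on the left is a four-membered ring with exocyclic methylene groups on the neighbouring ring atoms C3 and C7. The molecule on the right is an aldehyde, and a methylene group links its carbonyl carbon C9 to a pyridine ring.

Which bonds change? Two bonds form, C2-C9 and C8-O1, and they close a six-membered ring through O1, C8, C3, C7, C2 and C9. C2-C7, C3-C8 and C9-O1 each drop to a single bond, while C7-C3 rises to a double bond inside the four-membered ring.

As drawn, from left to right, this step is a hetero-Diels-Alder reaction of a diene with a heterodienophile.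

Partner A is `[CH2:2]=[C:7]1CC[C:3]1=[CH2:8]`, which bears C2, C3, C7 and C8, and partner B is `[O:1]=[CH:9]Cc1cccnc1`, which bears O1 and C9.

What would the step cost? The forecaster reasoned that partner A carried only alkyl groups and partner B a simple alkyl chain. It reasoned that the pyridine was too remote to polarize the carbonyl. The forecaster expected the addition to be sluggish without a strongly electron-poor carbonyl or a Lewis acid. The product would also lock a double bond into a four-membered ring, and that should offset some of the gain from the two new sigma bonds. Bringing two molecules together should cost considerable entropy as well. From these costs the forecaster inferred a figure for the free-energy barrier.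

What would the transition state look like? The carbonyl carbon should be the more electrophilic end, and carbon-carbon bonding at the diene terminus should develop earlier. C2-C9 should therefore be the shorter forming bond, and C8-O1 should stay noticeably longer. The oxygen should take only a weak part at the saddle point. The forecaster judged the reaction not strongly exothermic. It concluded that the transition state would be central in character.

How high is the climb? For the answer, energies are given in free energy (low modes after Grimme, 1 atm) at ωB97M-V/def2-TZVP//B3LYP-D3(BJ)/def2-SVP in the gas phase and a barrier is counted from the separated molecules, unless something else is named. The calculation opens with an 18.5 kcal/mol barrier in electronic energy above the separated molecules at B3LYP-D3(BJ)/def2-SVP in the gas phase. Next comes a 40.7 kcal/mol barrier in free energy (low modes after Grimme, 1 atm) above the separated molecules at ωB97M-V/def2-TZVP//B3LYP-D3(BJ)/def2-SVP in the gas phase. The blind forecast of 34.0 kcal/mol for the barrier in free energy (low modes after Grimme, 1 atm) above the separated molecules at ωB97M-V/def2-TZVP//B3LYP-D3(BJ)/def2-SVP in the gas phase proved 6.7 kcal/mol too low.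

Where do the two sides of the step end up? The step comes with a reaction energy of -5.3 kcal/mol in free energy (low modes after Grimme, 1 atm) between the separate, relaxed molecules of the two sides at ωB97M-V/def2-TZVP//B3LYP-D3(BJ)/def2-SVP in the gas phase.

What does the deformation of the two molecules cost? The electronic distortion energy of partner B at B3LYP-D3(BJ)/def2-SVP in the gas phase, 16.7 kcal/mol, is smaller than that of partner A, 26.0 kcal/mol. Against these costs stands an electronic interaction energy of -24.3 kcal/mol between the two distorted partners at the transition state at B3LYP-D3(BJ)/def2-SVP in the gas phase.

Does charge move between the two molecules? Here by bond order is meant the Wiberg bond order in the IAO basis, by charge the IAO charge, at B3LYP-D3(BJ)/def2-SVP. Partner A has given up 0.24 e of charge at the transition state, and partner B has taken up 0.24 e of charge at the transition state. On partner A the calculation places C8 with a charge of -0.30 e at the reactant end of the path and C8 with a charge of -0.14 e at the transition state. On partner B it places O1 with a charge of -0.38 e at the reactant end of the path and O1 with a charge of -0.48 e at the transition state.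

What motion carries the system over the saddle point? The optimised structure has a single imaginary frequency of 574i cm-1. Of the stretching of the two forming bonds in the imaginary mode, C2-C9 makes up 72%.

The carbon-carbon bond comes next, and the calculation has C2-C9 at 1.55 Å at the product end of the path and C2-C9 at 1.97 Å at the transition state. The forecast of 2.05 Å for C2-C9 proved 0.08 Å too long, which counts as a hit.

For the bond to oxygen, C8-O1 at 1.42 Å at the product end of the path stands beside C8-O1 at 2.07 Å at the transition state. The forecast of 2.45 Å for C8-O1 proved 0.38 Å too long.

How far have the bonds come? The bond order of C2-C9 at the transition state, 0.52, is larger than that of C8-O1, 0.34. C2-C9 has made 53% of its change in bond order at the transition state, and C8-O1 has made 35% of its change in bond order. On average the two forming bonds stand at 44% of their change in bond order. Within the diene unit the calculation shows a C7-C3 bond order of 1.36, a C2-C7 bond order of 1.35 and a C3-C8 bond order of 1.47. The carbonyl unit has a C9-O1 bond order of 1.40. Along the path the bonds change in one stage. The blind forecast that the transition state would be central holds: the transition state is central.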